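The discussion begins at the reactant end of the path, where the two partners stand with all their drawn bonds in place: the alcohol `C[C@H:6]([OH:5])c1ccoc1` and the aldehyde `[O:4]=[CH:8]C1CC1`. The alcohol bears a methyl group and a furan ring on C6, which also holds H6 and the hydroxyl oxygen O5 with its hydrogen H5. The aldehyde bears a three-membered carbon ring on its carbonyl carbon C8, doubly bonded to O4. The step as drawn runs `C[C@@H:6](c1ccoc1)[OH:5].C1CC1[CH:8]=[O:4]>>C[C:6](c1ccoc1)=[O:5].C1CC1[CH2:8][OH:4]`. As drawn, from left to right, this step is an uncatalysed transfer of two hydrogens from an alcohol to a carbonyl group.

Reading the two sides against each other, H6-C8 and H5-O4 form, and H6-C6 and O5-H5 break. C6-O5 rises to a double bond and C8-O4 drops to a single bond. The products as drawn are the ketone `CC(=O)c1ccoc1` and the alcohol `OCC1CC1`. The furan ring and the three-membered ring are drawn alike on both sides. What the drawing leaves open is how these changes are spaced along the path and what they cost.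

For this case, energies are given in electronic energy at B3LYP-D3(BJ)/def2-SVP in the gas phase and a barrier is counted from the complex of the two partners, unless something else is named. Throughout, the bond orders are of Wiberg's kind, in the IAO basis. The atoms to watch along the path are H6 and H5: once 25% of the stretch of the path in which the bonds change lies behind, the electronic energy at B3LYP-D3(BJ)/def2-SVP in the gas phase has come to 15.9 kcal/mol above the complex of the two partners; H6-C8 measures 1.67 Å (bond order 0.11), H5-O4 measures 1.57 Å (0.13), H6-C6 measures 1.12 Å (0.80), O5-H5 measures 0.98 Å (0.74).

Where does the transition state lie? The transition state is reached at 55% of the stretch of the path in which the bonds change. How high does it stand? The calculation gives a 27.9 kcal/mol barrier at B3LYP-D3(BJ)/def2-SVP in the gas phase, in electronic energy, above the complex of the two partners. Beside it stands a 32.9 kcal/mol barrier at ωB97M-V/def2-TZVP//B3LYP-D3(BJ)/def2-SVP in the gas phase, in electronic energy, above the complex of the two partners. How far have the bond changes come there? Judged by how far the bond changes have come at the transition state, 49% on average (under 40% early, over 60% late), the transition state is central; the per cent of the stretch says where it lies on the way, which is another measure.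

How do H6-C6 and H6-C8 stand at the transition state, one against the other? At the transition state, H6-C6 and H6-C8 are about equally far along. And H5-O4 against O5-H5? At the transition state, H5-O4 and O5-H5 are about equally far along.

Do H6-C6 and O5-H5 change together or one after the other? Along the path H6-C6 and O5-H5 change together. H6-C6 reaches half of its change at 54% of the stretch of the path in which the bonds change, and O5-H5 reaches half of its change at 56% of that stretch. For the two bonds that form, H6-C8 reaches half of its change at 54% of that stretch, and H5-O4 reaches half of its change at 56% of that stretch. Along the path the bonds change in one stage.

Beyond the transition state the bonds to read are H6-C6 and O5-H5: once 74% of the stretch of the path in which the bonds change lies behind, the electronic energy at B3LYP-D3(BJ)/def2-SVP in the gas phase has come to 16.7 kcal/mol above the complex of the two partners; H6-C8 measures 1.13 Å (bond order 0.80), H5-O4 measures 1.00 Å (0.68), H6-C6 measures 1.65 Å (0.13), O5-H5 measures 1.44 Å (0.19). The point at 74% of that stretch is not the path's end: its energy stands 21.0 kcal/mol above the minimum at the product end of the path. The calculation finds a -4.3 kcal/mol reaction energy at B3LYP-D3(BJ)/def2-SVP in the gas phase, in electronic energy, between the minima at the two ends of the path.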